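`FC(F)(F)[C:9]#[CH:6].C1CO[BH:3]O1`

Let us look at what is drawn on the board. C9 carries the trifluoromethyl group and C6 carries one hydrogen, and these two carbons are joined by a triple bond. B3 carries H3 and two oxygens. The borane is a five-membered ring of one boron, two oxygens and two carbons. Written in full, the reaction is `FC(F)(F)[C:9]#[CH:6].C1CO[BH:3]O1>>FC(F)(F)/[CH:9]=[CH:6]/[B:3]1OCCO1`.

As drawn, from left to right, this step is a hydroboration of an alkyne by a free monomeric borane, boron and hydrogen adding to one side over four centres. Reading across the arrow, C6-B3 forms, C9-H3 forms and B3-H3 breaks.

Let us hear the forecaster on these structures. The forecaster reasoned that lone pairs of the two oxygens would blunt the electrophilicity of boron. The forecaster thought that the trifluoromethyl group would weaken the contact between boron and the triple bond further. The forecaster concluded that both effects would push the barrier up. The forecaster reasoned that C6-B3 would develop ahead of B3-H3 because boron would lean into the pi system. The hydrogen would then swing across to C9 in a second stage, so the path should run in two stages. The forecaster expected a central transition state.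

We leave the drawing now and turn to the calculation. For the energies, energies are given in electronic energy at B3LYP-D3(BJ)/def2-SVP in the gas phase, unless something else is named, and a barrier is counted from the complex of the two partners. For the bonds, bond orders are Wiberg bond orders in the IAO basis.

Where does the transition state lie? The transition state lies at 35% of the stretch of the path in which the bonds change. Our eyes go to C6-B3, C9-H3 and B3-H3 at that point. 35% into the stretch of the path in which the bonds change, the electronic energy at B3LYP-D3(BJ)/def2-SVP in the gas phase stands at 39.8 kcal/mol above the complex of the two partners; C6-B3 is 1.83 Å long (bond order 0.47), C9-H3 is 1.67 Å long (0.17), B3-H3 is 1.27 Å long (0.63). As to position, the blind forecast that the transition state would be central does not hold: the three forming and breaking bonds have made 33% of their change in bond order at the transition state, on average: by that measure (under 40% early, over 60% late) it is early; where it lies on the way, in per cent of the stretch, is another measure.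

C9-H3 is the bond to compare with the other two. At the transition state, C9-H3 is less advanced than C6-B3, and at the transition state, C9-H3 is less advanced than B3-H3. Which of C6-B3 and B3-H3 changes ahead of the other? The blind forecast that C6-B3 would change before B3-H3 along the path has the numbers leaning in its favour: the bond orders at the transition state put C6-B3 ahead, though not by enough on every measure for a firm call.

How high is the climb to this point? The calculation gives a 40.1 kcal/mol barrier in electronic energy above the complex of the two partners at ωB97M-V/def2-TZVP//B3LYP-D3(BJ)/def2-SVP in the gas phase. Beside it stands a 39.8 kcal/mol barrier in electronic energy above the complex of the two partners at B3LYP-D3(BJ)/def2-SVP in the gas phase. The blind forecast of 27.0 kcal/mol for the barrier in electronic energy above the complex of the two partners at B3LYP-D3(BJ)/def2-SVP in the gas phase lies 12.8 kcal/mol under the calculated value.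

Next along the path we return to the same three bonds, C6-B3, C9-H3 and B3-H3. 99% into the stretch of the path in which the bonds change, the electronic energy at B3LYP-D3(BJ)/def2-SVP in the gas phase stands at 18.1 kcal/mol below the complex of the two partners; C6-B3 is 1.54 Å long (bond order 0.93), C9-H3 is 1.10 Å long (0.87), B3-H3 is 1.99 Å long (0.04). At 99% of that stretch the path is not yet at its end: the energy there lies 36.6 kcal/mol above the minimum at the product end of the path. For the step as a whole we have a reaction energy of -54.7 kcal/mol in electronic energy between the minima at the two ends of the path at B3LYP-D3(BJ)/def2-SVP in the gas phase.

And the shape of the path? The blind forecast that the path would run in two stages does not hold: along the path the bonds change in one stage.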